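How high is the barrier of the step `Fc1cccc(C[CH:4]=[O+:8][BH3-:7])c1>>Fc1cccc(C[CH2:4][O:8][BH2:7])c1`, and what does its transition state look like?

The forecaster thought that the boron on O8 would act as a Lewis acid and leave C4 strongly electrophilic. The step drawn here, read from left to right, is a hydride shift from boron to carbon in the Lewis adduct of a borane and a carbonyl compound. On the left of the drawing, B7 is attached to O8 and carries three hydrogens, one of which is H7. B7 has a negative formal charge and O8 a positive one. C4 is doubly bonded to O8, and it also carries one hydrogen and a methylene group that leads to a fluorophenyl ring. On the right, the former H7 is bonded to C4, O8 is singly bonded to both C4 and B7, B7 keeps two hydrogens, and the formal charges are gone. So the H7-C4 bond forms, the B7-H7 bond breaks and C4-O8 drops to a single bond.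

The forecaster reasoned that the negative formal charge on boron would make its hydrogens more hydridic. It argued that the oxygen-boron link would keep these hydrogens and C4 close together, so no entropy would have to be paid to bring them near each other. The cost of the barrier was expected to lie in the closed arrangement of B7, O8, C4 and H7 at the transition state, and in bending the boron-hydrogen bond toward C4. The forecaster reasoned that the step would be strongly downhill, since a weak boron-hydrogen bond and a dative contact would give way to a carbon-hydrogen bond and a strong covalent boron-oxygen bond. The transition state should therefore resemble the reactant, with the boron-hydrogen bond only modestly stretched and the forming carbon-hydrogen bond still long. The forecaster concluded that the transition state would be early. It guessed a figure for the free-energy barrier and a distance for each of B7-H7 and H7-C4.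

The optimised saddle point has a single imaginary frequency of 255i cm-1. The path has a single stage. For the height of this climb, barriers are counted from the minimum at the reactant end of the path; unless something else is named they are given in free energy (low modes after Grimme, 1 M), in the gas phase, at ωB97X-D/def2-TZVP//B3LYP-D3(BJ)/def2-SVP. Keeping the structures of the saddle point and of the minima on both sides as B3LYP-D3(BJ)/def2-SVP gave them, the barrier in free energy (low modes after Grimme, 1 M) above the minimum at the reactant end of the path in the gas phase is 14.3 kcal/mol at B3LYP-D3(BJ)/def2-SVP, 13.6 kcal/mol at M06-2X/6-31G(d), 13.3 kcal/mol at PBE0-D3(BJ)/def2-SVP, 13.7 kcal/mol at ωB97X-D/def2-SVP and 12.8 kcal/mol at ωB97X-D/def2-TZVP. The blind forecast of 12.0 kcal/mol for the barrier in free energy (low modes after Grimme, 1 M) above the minimum at the reactant end of the path at ωB97X-D/def2-TZVP//B3LYP-D3(BJ)/def2-SVP in the gas phase came out 0.8 kcal/mol too low, which counts as a hit. The whole step comes to a -36.4 kcal/mol reaction energy in free energy (low modes after Grimme, 1 M) between the minima at the two ends of the path at ωB97X-D/def2-TZVP//B3LYP-D3(BJ)/def2-SVP in the gas phase.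

Two continuum media come next. Going from the gas phase to a conductor-like polarizable continuum model of toluene at B3LYP-D3(BJ)/def2-SVP, in electronic energy, raises the barrier, counted from the reactant at its lowest located minimum, by 1.6 kcal/mol. Going from the gas phase to a conductor-like polarizable continuum model of acetonitrile at B3LYP-D3(BJ)/def2-SVP, in electronic energy, raises the barrier, counted from the reactant at its lowest located minimum, by 3.0 kcal/mol.

Now the geometry of the two bonds drawn as changing. For the forming bond, the distance to reach is H7-C4 measuring 1.10 Å at the product end of the path. The saddle point of the calculation has H7-C4 measuring 2.11 Å at the transition state. The forecast of 1.50 Å for H7-C4 came out 0.61 Å too short. Turning to the bond that breaks, the optimised structures have B7-H7 measuring 1.22 Å at the reactant end of the path and then B7-H7 measuring 1.24 Å at the transition state. The forecast of 1.38 Å for B7-H7 came out 0.14 Å too long.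

The electronic picture comes from the same structures, and charges are IAO charges and bond orders are Wiberg bond orders in the IAO basis, at B3LYP-D3(BJ)/def2-SVP. The two bonds drawn as changing appear as H7-C4 with a bond order of 0.06 at the transition state and B7-H7 with a bond order of 0.89. Beside them stand C4-O8 with a bond order of 1.55 and B7-O8 with a bond order of 0.53. The boron atom appears as B7 with a charge of -0.25 e at the reactant end of the path and as B7 with a charge of -0.19 e at the transition state. The carbon atom appears as C4 with a charge of 0.29 e at the reactant end of the path and as C4 with a charge of 0.33 e at the transition state. The hydrogen in transit appears as H7 with a charge of -0.02 e at the reactant end of the path and as H7 with a charge of -0.03 e at the transition state.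

The motion across the saddle point is the next question. H7-C4 makes up 99% of the stretching of the two forming and breaking bonds in the imaginary mode, and B7-H7 makes up 1% of the stretching of the two forming and breaking bonds in the imaginary mode.

How far the bonds have come remains to be answered. H7-C4 stands at 3% of its change in bond order at the transition state, and B7-H7 stands at 8% of its change in bond order. On average the two forming and breaking bonds stand at 5% of their change in bond order. B7-H7 and H7-C4 are about equally far along at the transition state, with a synchronicity of 0.55 at the transition state. The blind forecast that the transition state would be early holds: the saddle point is early.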